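Let us start from the drawings, so look at this step: `CO[C:5]1=[CH:10][C@:6]2(C)[CH:7]=[CH:1][C@H:8]1[O:3][C:4]2=O>>CO[c:5]1[cH:8][cH:1][cH:7][c:6](C)[cH:10]1.O=[C:4]=[O:3]`. What sits on the reacting atoms? C6 carries a methyl group and is bonded to the carbonyl carbon C4. C8 carries one hydrogen and is bonded to the ring oxygen O3. The methoxy group stands on C5, right next to C8, and C5 is drawn double to C10. Which bonds must go? C6-C4 and C8-O3 break. O3 and C4 leave as carbon dioxide, and the remaining carbons end up in the aromatic ring on the right. The step drawn here, read from left to right, is a retro-Diels-Alder loss of carbon dioxide from the bicyclic adduct of a 2-pyrone and an alkyne.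

What might you reason from this, with no computer at hand? The forecaster reasoned that the two bonds should be weakened by the strong double bond that the leaving carbon dioxide gains. It reasoned that the growing aromatic ring should ease the transition state above all. The forecaster expected a strongly downhill step, since the new ring and the carbon dioxide would outweigh the two lost single bonds.

How high is the climb, then? The level is ωB97M-V/def2-TZVP//B3LYP-D3(BJ)/def2-SVP in the gas phase and the energies are given in electronic energy, unless something else is named; a barrier is counted from the reactant at its lowest located minimum. The calculation finds a 21.4 kcal/mol barrier in electronic energy above the reactant at its lowest located minimum at ωB97M-V/def2-TZVP//B3LYP-D3(BJ)/def2-SVP in the gas phase. The blind forecast of 27.0 kcal/mol for the barrier in electronic energy above the reactant at its lowest located minimum at ωB97M-V/def2-TZVP//B3LYP-D3(BJ)/def2-SVP in the gas phase lies 5.6 kcal/mol over the calculated value.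

That one saddle point can be quoted in several ways, so what do you quote next? The next kind of energy gives a 19.7 kcal/mol barrier in electronic energy with zero-point energy above the reactant at its lowest located minimum at ωB97M-V/def2-TZVP//B3LYP-D3(BJ)/def2-SVP in the gas phase. The enthalpy of activation is the difference in enthalpy between the transition state and the reactant. For this quantity you read a 19.8 kcal/mol barrier in enthalpy above the reactant at its lowest located minimum at ωB97M-V/def2-TZVP//B3LYP-D3(BJ)/def2-SVP in the gas phase. Then comes a 19.4 kcal/mol barrier in free energy (harmonic, 1 atm) above the reactant at its lowest located minimum at ωB97M-V/def2-TZVP//B3LYP-D3(BJ)/def2-SVP in the gas phase. The Grimme treatment of the low modes yields a 19.5 kcal/mol barrier in free energy (low modes after Grimme, 1 atm) above the reactant at its lowest located minimum at ωB97M-V/def2-TZVP//B3LYP-D3(BJ)/def2-SVP in the gas phase. Switch the standard state and you read a 19.4 kcal/mol barrier in free energy (harmonic, 1 M) above the reactant at its lowest located minimum at ωB97M-V/def2-TZVP//B3LYP-D3(BJ)/def2-SVP in the gas phase. Its partner with the Grimme treatment is a 19.5 kcal/mol barrier in free energy (low modes after Grimme, 1 M) above the reactant at its lowest located minimum at ωB97M-V/def2-TZVP//B3LYP-D3(BJ)/def2-SVP in the gas phase.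

Where does the count begin? The reactant at its lowest located minimum is one zero. The minimum at the reactant end of the path is another, and counted from there you have a 21.4 kcal/mol barrier in electronic energy above the minimum at the reactant end of the path at ωB97M-V/def2-TZVP//B3LYP-D3(BJ)/def2-SVP in the gas phase.

And where does the step lead? The calculation arrives at a reaction energy in electronic energy between the minima at the two ends of the path at ωB97M-V/def2-TZVP//B3LYP-D3(BJ)/def2-SVP in the gas phase that comes to -45.3 kcal/mol. The same two minima show a reaction energy in electronic energy between the minima at the two ends of the path at B3LYP-D3(BJ)/def2-SVP in the gas phase that comes to -51.2 kcal/mol. Separate molecules give a reaction energy in electronic energy between the separate, relaxed molecules of the two sides at ωB97M-V/def2-TZVP//B3LYP-D3(BJ)/def2-SVP in the gas phase that comes to -41.9 kcal/mol. The blind forecast of -52.0 kcal/mol for the reaction energy in electronic energy between the separate, relaxed molecules of the two sides at ωB97M-V/def2-TZVP//B3LYP-D3(BJ)/def2-SVP in the gas phase lies 10.1 kcal/mol under the calculated value.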